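Let us begin with what stands on the board: `CS(=O)(=O)[N:8]=[N+:6]=[N-:3].C[C:5]([N+](=O)[O-])=[CH2:2]>>CS(=O)(=O)[N:8]1[N:6]=[N:3][C@:5](C)([N+](=O)[O-])[CH2:2]1`. In the left-hand chain of three nitrogens, N8 carries the methanesulfonyl group and is joined to N6, the middle nitrogen, and N3 is the terminal atom. N6 bears the formal positive charge and N3 the formal negative one. In the partner, C5 bears a methyl group and a nitro group, and C2 is the methylene end. On the right, two bonds form: N8-C2 and N3-C5. C2-C5 drops to a single bond, and N8-N6 drops to a single bond as well. C5 keeps its methyl and nitro groups.

The step drawn here, read from left to right, is a 1,3-dipolar cycloaddition of an azide to an alkene.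

At the saddle point of this step, the reacting atoms N8, N6, N3, C5 and C2 form a ring of five atoms. That saddle point and the minima on both sides are optimised at B3LYP-D3(BJ)/def2-SVP. Every other level we look at today is a single point on those geometries.

So two questions go on the board. How high is the barrier of this step? And how far does that number, and the reaction energy beside it, differ from level to level?

The setting, unless another is named: electronic energy, B3LYP-D3(BJ)/def2-SVP, the gas phase, with a barrier measured from the separated molecules. Here the calculation gives a barrier that comes to 10.7 kcal/mol in electronic energy above the separated molecules at B3LYP-D3(BJ)/def2-SVP in the gas phase. For the step from left to right, it finds a -25.5 kcal/mol reaction energy in electronic energy between the separate, relaxed molecules of the two sides at B3LYP-D3(BJ)/def2-SVP in the gas phase.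

Now we leave the structures alone and change the level. Next on the board comes a barrier that comes to 19.1 kcal/mol in electronic energy above the separated molecules at B3LYP/6-31G(d)//B3LYP-D3(BJ)/def2-SVP in the gas phase, beside a -17.5 kcal/mol reaction energy in electronic energy between the separate, relaxed molecules of the two sides at B3LYP/6-31G(d)//B3LYP-D3(BJ)/def2-SVP in the gas phase. With B3LYP-D3(BJ)/def2-SVP as the reference, B3LYP/6-31G(d)//B3LYP-D3(BJ)/def2-SVP gives a barrier, counted from the separated molecules, that is 8.4 kcal/mol higher, in electronic energy in the gas phase.

We write up the next single point on the same structures. It brings a barrier that comes to 20.1 kcal/mol in electronic energy above the separated molecules at M06-2X/def2-TZVP//B3LYP-D3(BJ)/def2-SVP in the gas phase, along with a -23.7 kcal/mol reaction energy in electronic energy between the separate, relaxed molecules of the two sides at M06-2X/def2-TZVP//B3LYP-D3(BJ)/def2-SVP in the gas phase. With B3LYP-D3(BJ)/def2-SVP as the reference, M06-2X/def2-TZVP//B3LYP-D3(BJ)/def2-SVP gives a barrier, counted from the separated molecules, that is 9.4 kcal/mol higher, in electronic energy in the gas phase.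

One level remains for this saddle point. Its line on the board holds a barrier that comes to 20.5 kcal/mol in electronic energy above the separated molecules at ωB97X-D/def2-TZVP//B3LYP-D3(BJ)/def2-SVP in the gas phase, and with it a -24.0 kcal/mol reaction energy in electronic energy between the separate, relaxed molecules of the two sides at ωB97X-D/def2-TZVP//B3LYP-D3(BJ)/def2-SVP in the gas phase. With B3LYP-D3(BJ)/def2-SVP as the reference, ωB97X-D/def2-TZVP//B3LYP-D3(BJ)/def2-SVP gives a barrier, counted from the separated molecules, that is 9.8 kcal/mol higher, in electronic energy in the gas phase.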